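Bonds to make and break, reading off `C[C:4](=[O:2])[C:3](C1CCC1)=[C:7]=[O:5].[CH2:1]=[O:9]>>C[C:4]1=[C:3](C2CCC2)[C:7](=[O:5])[O:9][CH2:1][O:2]1`: O2-C1 and C7-O9 form, and no bond is drawn as breaking outright. As drawn, from left to right, this step is a [4+2] cycloaddition of an alpha-oxoketene with a carbonyl compound to a 1,3-dioxin-4-one. The alpha-oxoketene holds the chain O2, C4, C3, C7. O2 is the oxygen of an acetyl carbonyl, C4 is that carbonyl's carbon and bears a methyl group, C3 bears a cyclobutyl group, and C7 is the ketene carbon, doubly bonded to C3 and to O5. The other molecule is formaldehyde, with C1 doubly bonded to O9 and bearing two hydrogens. O2-C4, C3-C7 and C1-O9 each drop to a single bond, and C4-C3 rises to a double bond. New in the product is a six-membered ring of O2, C4, C3, C7, O9 and C1, in which C1 is a methylene between two oxygens and C7 is a carbonyl carbon bearing O5 and O9. The two barriers are taken from the separated molecules; one level serves throughout, B3LYP-D3(BJ)/def2-SVP in the gas phase, for geometries and harmonic frequencies too; in this class two molecules meet at the saddle point. The energy that vibrations keep at absolute zero, the zero-point energy, differs between starting point and saddle point: that difference is added to the electronic barrier. This step's barrier is 2.6 kcal/mol in electronic energy and 5.1 kcal/mol with zero-point energy: a correction of +2.5 kcal/mol. 86 steps counted for the class: a median correction of +1.9 kcal/mol, four in five between +1.5 kcal/mol and +2.5 kcal/mol; this step's correction lies at the upper end of that range. An estimate for a further step of the class: its electronic barrier and 1.9 kcal/mol on top, give or take 0.6 kcal/mol; at least four counted steps in five bear that out. Tried on this step: 2.6 kcal/mol and 1.9 kcal/mol add up to 4.5 kcal/mol; the calculation gives 5.1 kcal/mol: 0.6 kcal/mol off, inside the margin.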